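`CO[CH2:5][B:1]1OCCO1.C[C:9](=[O:8])[OH:2]`

How does a carboxylic acid take the carbon off this boron compound, and what does the path look like on the way?

Good question, and the drawing already tells us a lot, so start there. The boron atom B1 carries two ring oxygens and the carbon C5. C5 in turn carries a methoxy group and two hydrogens. In the acid, C9 carries a methyl group, the doubly bound O8 and the hydroxyl oxygen O2, and O2 carries H2.

Here is the reaction as drawn, with those labels: `CO[CH2:5][B:1]1OCCO1.C[C:9](=[O:8])[OH:2]>>CO[CH3:5].C[C:9]([O:8][B:1]1OCCO1)=[O:2]`.

Two bonds form, B1-O8 and C5-H2, and two break, B1-C5 and H2-O2. In the drawing, O2-C9 rises to a double bond and C9-O8 drops to a single bond.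

The step drawn here, read from left to right, is a protonolysis of a carbon-boron bond by a carboxylic acid through a six-membered ring.

Before any numbers, the forecaster reasoned that the two oxygens on B1 would make boron a moderate acceptor for O8. It judged that an alkyl carbon such as C5 would take up a proton poorly. It reasoned that both features would raise the barrier. The forecaster pictured O8 moving toward B1 and then H2 moving from O2 to C5. It expected C5-H2 to form before B1-C5 gave way since C5 could not hold both partners. The forecaster reasoned that the loss of B1-C5 would be the hardest event, so the transition state should be late. The path should then run in two stages: one that builds the contact between O8 and B1, then one that carries H2 over to C5.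

Now to the calculation. Barriers are counted from the complex of the two partners; unless something else is named they are given in electronic energy, in the gas phase, at B3LYP-D3(BJ)/def2-SVP. By bond order is meant the Wiberg bond order in the IAO basis.

Follow the atoms along the path, with O8 and B1 in view. At 25% of the stretch of the path in which the bonds change the electronic energy at B3LYP-D3(BJ)/def2-SVP in the gas phase is 14.6 kcal/mol above the complex of the two partners, with B1-O8 at 1.80 Å (bond order 0.43), C5-H2 at 2.22 Å (0.02), B1-C5 at 1.62 Å (0.91), H2-O2 at 0.98 Å (0.79).

Where does the transition state lie? The transition state lies at 70% of the stretch of the path in which the bonds change.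

As for how far the bonds have moved there, the blind forecast that the transition state would be late does not hold: the four forming and breaking bonds have made 52% of their change in bond order at the transition state, on average: by that measure (under 40% early, over 60% late) it is central; where it lies on the way, in per cent of the stretch, is another measure.

Do the bonds change together or one after the other? Along the path B1-O8 changes before B1-C5, and along the path B1-O8 changes before C5-H2.

For the pair C5-H2 and B1-C5, the blind forecast that C5-H2 would change before B1-C5 along the path stays open: the calculation does not settle it.

Regarding the shape of the whole path, the forecast that the path would run in two stages does not hold: the path runs in one stage.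

How high is the climb? It comes out as a barrier in electronic energy above the complex of the two partners at ωB97M-V/def2-TZVP//B3LYP-D3(BJ)/def2-SVP in the gas phase that comes to 34.7 kcal/mol. Beside it stands a barrier in electronic energy above the complex of the two partners at B3LYP-D3(BJ)/def2-SVP in the gas phase that comes to 35.4 kcal/mol. The blind forecast of 36.0 kcal/mol for the barrier in electronic energy above the complex of the two partners at B3LYP-D3(BJ)/def2-SVP in the gas phase came out 0.6 kcal/mol too high, which counts as a hit.

Now look at H2 again, between O2 and C5. At 100% of the stretch of the path in which the bonds change the electronic energy at B3LYP-D3(BJ)/def2-SVP in the gas phase is 7.3 kcal/mol above the complex of the two partners, with B1-O8 at 1.39 Å (bond order 1.00), C5-H2 at 1.09 Å (0.84), B1-C5 at 2.45 Å (0.07), H2-O2 at 1.98 Å (0.02).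

The point at 100% of that stretch is not the path's end: its energy stands 25.8 kcal/mol above the minimum at the product end of the path. The calculation gives a reaction energy of -18.5 kcal/mol in electronic energy between the minima at the two ends of the path at B3LYP-D3(BJ)/def2-SVP in the gas phase.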